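Let us begin with what our forecaster can see: the drawn structures, the bonds that change, and the question put to it, with not one number from the calculation. We write the step on the board: `COC(OC)/[C:8](C)=[S+:1]/[O-:6].C[C:4]#[C:7]Br>>COC(OC)[C@:8]1(C)[S:1][O:6][C:7](Br)=[C:4]1C`. The step drawn here, read from left to right, is a 1,3-dipolar cycloaddition of a sulfine (a thiocarbonyl oxide) to an alkyne. To fix the names, partner A is `COC(OC)/[C:8](C)=[S+:1]/[O-:6]`, which bears S1, O6 and C8, and partner B is `C[C:4]#[C:7]Br`, which bears C4 and C7.

Let us read the drawing. In partner A, C8 carries a methyl group and a carbon with two methoxy groups, and S1 stands between C8 and O6. S1 carries the formal plus charge and O6 the formal minus. In partner B, C4 bears a methyl group and C7 bears the bromine. Two bonds form, C8-C4 and O6-C7, and a five-membered ring closes through C8, S1, O6, C7 and C4. C8-S1 drops to a single bond, and C4-C7, drawn triple, is double in the ring.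

Now the forecaster's path to a barrier. The forecaster reasoned that sulfines are rather weak dipoles. The forecaster thought that a methyl and a bromine would do little to activate the triple bond. The forecaster argued that the in-plane pi bond of an alkyne must be bent, and it expected a barrier above those of activated dipoles.

Next, the lengths. The forecaster reasoned that the bromine would make C7 the more electron-poor end and invite the nucleophilic O6. The forecaster judged the oxygen-carbon contact to be the softer one, and it expected O6-C7 to sit a little longer than C8-C4. The forecaster concluded that a weak dipole should give a central transition state.

Let us turn to the calculation. It locates a saddle point with a single imaginary frequency of 407i cm-1, and along the path the bonds change in one stage. For the energies we fix our terms: unless something else is named, an energy here is an electronic energy at ωB97M-V/def2-TZVP on geometries from B3LYP-D3(BJ)/def2-SVP in the gas phase, and a barrier is counted from the separated molecules. Over the whole step we have a reaction energy in electronic energy between the separate, relaxed molecules of the two sides at ωB97M-V/def2-TZVP//B3LYP-D3(BJ)/def2-SVP in the gas phase that comes to -53.2 kcal/mol. The climb to the saddle point is a barrier in electronic energy above the separated molecules at ωB97M-V/def2-TZVP//B3LYP-D3(BJ)/def2-SVP in the gas phase that comes to 26.5 kcal/mol. The blind forecast of 22.0 kcal/mol for the barrier in electronic energy above the separated molecules at ωB97M-V/def2-TZVP//B3LYP-D3(BJ)/def2-SVP in the gas phase was 4.5 kcal/mol too low.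

Before we take up the geometry, we glance at the frontier orbitals of the two partners. Across the pair, the gap from the HOMO of partner B to the LUMO of partner A at B3LYP-D3(BJ)/def2-SVP, 5.0 eV, is smaller than the gap from the HOMO of partner A to the LUMO of partner B at B3LYP-D3(BJ)/def2-SVP, 6.8 eV.

Now we draw the forming ring. Between the two carbons we have a C8-C4 distance of 2.28 Å at the transition state, against a C8-C4 distance of 1.53 Å at the product end of the path. The blind forecast of 2.20 Å for C8-C4 at the transition state was 0.08 Å too short, which counts as a hit. On the oxygen side the corresponding pair is an O6-C7 distance of 2.15 Å, against an O6-C7 distance of 1.35 Å at the product end of the path. The blind forecast of 2.25 Å for O6-C7 at the transition state was 0.10 Å too long, which counts as a hit. But the guess that O6-C7 would sit a little longer than C8-C4 does not hold: O6-C7 is the shorter contact.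

For the electronic side of the structure we need one convention: the charges are IAO charges and the bond orders are of Wiberg's kind, in the IAO basis, at B3LYP-D3(BJ)/def2-SVP. How far have the bonds come? The forming pair carries a C8-C4 bond order of 0.31 at the transition state and an O6-C7 bond order of 0.29. Among the bonds of the two partners we find a C8-S1 bond order of 1.30, a C4-C7 bond order of 2.40 and an S1-O6 bond order of 1.16. As for progress, C8-C4 stands at 32% of its change in bond order, and O6-C7 stands at 27% of its change in bond order. The two forming bonds have made 29% of their change in bond order on average. The blind forecast that the transition state would be central does not hold: the saddle point is early.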